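`CC[C@@H]1[C@@H](C=O)[C@H:4]2[CH:1]=[CH:7][C@@H:2]1[N:6]=[N:9]2`

Look at the two bridgehead carbons, C2 and C4. C2 carries N6, and its neighbour in the saturated two-carbon bridge bears the ethyl group. C4 carries N9, and its neighbour in that bridge bears the aldehyde group. Between the bridgeheads run two more links: the carbon-carbon double bond C1-C7 and the nitrogen-nitrogen double bond N6-N9. So neither group sits on a bridgehead itself; each stands one bond away. What does the drawing ask of these atoms? Here is the step: `CC[C@@H]1[C@@H](C=O)[C@H:4]2[CH:1]=[CH:7][C@@H:2]1[N:6]=[N:9]2>>CC[C@@H]1[C@@H](C=O)[CH:4]=[CH:1][CH:7]=[CH:2]1.[N:6]#[N:9]`.

The step drawn here, read from left to right, is a retro-Diels-Alder loss of dinitrogen from the bridged adduct of an azine and an alkene or allene.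

Now count the changes. C2-N6 and N9-C4 break, so two bonds go. C1-C7 drops to a single bond, while C2-C7 and C4-C1 each rise to a double bond. N6-N9 rises to a triple bond as N6 and N9 leave as dinitrogen. The carbon ring of six atoms remains, with two conjugated double bonds.

What should you make of that from the structures alone? The forecaster expected the step to release energy from the exceptional stability of dinitrogen and from the conjugated diene in the product. The forecaster reasoned that both carbon-nitrogen bonds would break in one symmetry-allowed shift of six electrons. It expected a barrier under that of an ordinary carbon-carbon retro-cycloaddition.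

So how high is the barrier? The level is ωB97M-V/def2-TZVP//B3LYP-D3(BJ)/def2-SVP in the gas phase, the energies are given in electronic energy and a barrier is counted from the reactant at its lowest located minimum, unless something else is named. The calculation arrives at a barrier that comes to 10.0 kcal/mol above the reactant at its lowest located minimum, in electronic energy at ωB97M-V/def2-TZVP//B3LYP-D3(BJ)/def2-SVP in the gas phase. The blind forecast of 26.0 kcal/mol for the barrier in electronic energy above the reactant at its lowest located minimum at ωB97M-V/def2-TZVP//B3LYP-D3(BJ)/def2-SVP in the gas phase turned out 16.0 kcal/mol too high.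

From where else can you count? The path has a minimum at its reactant end, a starting point of its own. Counting from there, you reach a barrier that comes to 10.0 kcal/mol above the minimum at the reactant end of the path, in electronic energy at ωB97M-V/def2-TZVP//B3LYP-D3(BJ)/def2-SVP in the gas phase.

Now hold the structures fixed and change the level. What do you see? Level after level on the same structures (the saddle point and the minima on both sides, from B3LYP-D3(BJ)/def2-SVP), the barrier in electronic energy above the reactant at its lowest located minimum in the gas phase reads 6.5 kcal/mol at B3LYP-D3(BJ)/def2-SVP, 5.8 kcal/mol at B3LYP/6-31G(d), 9.3 kcal/mol at PBE0-D3(BJ)/def2-TZVP and 10.0 kcal/mol at ωB97M-V/def2-TZVP. Take the level of the geometry as your reference for two of these. In electronic energy in the gas phase, the change from B3LYP-D3(BJ)/def2-SVP to B3LYP/6-31G(d)//B3LYP-D3(BJ)/def2-SVP moves the barrier, counted from the reactant at its lowest located minimum, by 0.7 kcal/mol: the two values count as about the same. In electronic energy in the gas phase, the change from B3LYP-D3(BJ)/def2-SVP to PBE0-D3(BJ)/def2-TZVP//B3LYP-D3(BJ)/def2-SVP raises the barrier, counted from the reactant at its lowest located minimum, by 2.8 kcal/mol.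

Where does the step lead? The path closes with a reaction energy that comes to -37.7 kcal/mol between the minima at the two ends of the path, in electronic energy at ωB97M-V/def2-TZVP//B3LYP-D3(BJ)/def2-SVP in the gas phase. Beside it stands a reaction energy that comes to -35.9 kcal/mol between the minima at the two ends of the path, in electronic energy at B3LYP-D3(BJ)/def2-SVP in the gas phase. You can also quote a reaction energy that comes to -37.1 kcal/mol between the separate, relaxed molecules of the two sides, in electronic energy at ωB97M-V/def2-TZVP//B3LYP-D3(BJ)/def2-SVP in the gas phase. The blind forecast of -56.0 kcal/mol for the reaction energy in electronic energy between the separate, relaxed molecules of the two sides at ωB97M-V/def2-TZVP//B3LYP-D3(BJ)/def2-SVP in the gas phase turned out 18.9 kcal/mol too low.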